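Groups on and next to the reacting atoms, straight off the drawing: `COC(=O)[c:4]1c(=O)o[cH:7][cH:2][cH:9]1.C[C:8](F)=[CH2:1]>>COC(=O)[C@@:4]12C(=O)O[C@@H:7]([CH:2]=[CH:9]1)[CH2:1][C@@:8]2(C)F`. The step drawn here, read from left to right, is a Diels-Alder reaction of a 2-pyrone with an alkene. The pyrone `COC(=O)[c:4]1[cH:9][cH:2][cH:7]oc1=O` is a six-membered ring of five carbons and one oxygen. C4 carries the methyl ester group, and its ring neighbours are the carbonyl carbon of the pyrone and C9. C7 carries one hydrogen, and its ring neighbours are the ring oxygen and C2. C2 and C9 each carry one hydrogen and link C7 to C4 along the side of the ring away from the oxygen. In the alkene `[CH2:1]=[C:8](C)F`, C8 carries the fluorine and a methyl group, and C1 is a methylene end with two hydrogens. Two bonds form, C4-C8 and C7-C1: the ester-bearing carbon of the pyrone joins the fluorine-bearing carbon of the alkene, and the oxygen-bearing C7 joins the methylene end. C9-C2 rises to a double bond. C4-C9 drops to a single bond, C2-C7 drops to a single bond, and C8-C1 drops to a single bond. New in `COC(=O)[C@@:4]12[CH:9]=[CH:2][C@@H:7]([CH2:1][C@@:8]1(C)F)OC2=O` is a six-membered carbocycle running C4, C9, C2, C7, C1, C8, with the ring oxygen and the carbonyl carbon now a two-atom bridge between C4 and C7. C4 now bears the ester group, the carbonyl carbon, C9 and C8. C7 bears its hydrogen, the ring oxygen, C2 and C1. C8 bears fluorine, methyl, C1 and C4, and C1 is a ring methylene. Geometries from B3LYP-D3(BJ)/def2-SVP; on them electronic energies in the gas phase, barriers from the separated molecules. Between B3LYP-D3(BJ)/def2-SVP and B3LYP-D3(BJ)/def2-TZVP this step's barrier moves by +5.4 kcal/mol: from 15.1 kcal/mol to 20.5 kcal/mol. Among the 180 steps of its class computed alike the median move is +4.8 kcal/mol; between +4.0 kcal/mol and +6.1 kcal/mol lie eight of ten: this step lies inside that span. A next step of this class computed alike: its barrier at B3LYP-D3(BJ)/def2-SVP plus the class's median, give or take 1.3 kcal/mol, is what to expect at B3LYP-D3(BJ)/def2-TZVP: it held in eight of ten or more of these steps. On this step itself the barrier at B3LYP-D3(BJ)/def2-SVP lies 5.4 kcal/mol from the one at B3LYP-D3(BJ)/def2-TZVP; the median added brings it to 19.9 kcal/mol, 0.6 kcal/mol away: within the allowance. The 180 steps counted include this step.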